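`COC[NH2+:8][BH3-:5].C[N:1]=[CH2:3]`

What has to be made and broken at H8 and H5 in `COC[NH2+:8][BH3-:5].C[N:1]=[CH2:3]>>COC[NH:8][BH2:5].C[NH:1][CH3:3]`?

The step drawn here, read from left to right, is a transfer of two hydrogens from an amine borane to an imine.

Which bonds change? Two bonds break, H8-N8 and B5-H5, and two form, H8-N1 and H5-C3. C3-N1 drops to a single bond.

What sits at the reacting atoms? In the amine borane `[BH3-:5][NH2+:8]COC`, N8 carries a formal positive charge and bears a methoxymethyl group, two hydrogens, H8 among them, and B5. That boron carries a formal negative charge and bears three hydrogens, H5 among them. In the imine `[CH2:3]=[N:1]C`, N1 bears a methyl group, and C3 is a methylene end.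

What is new in the products? In `[BH2:5][NH:8]COC` both formal charges are gone: N8 bears one hydrogen and B5 bears two. In `C[NH:1][CH3:3]`, N1 now bears a hydrogen, and C3 has become a methyl group.

Both barriers count from the separated molecules, at B3LYP-D3(BJ)/def2-SVP, with geometries and harmonic frequencies of that level, as ideal gases at 298.15 K and 1 atm each; in this class two molecules meet at the saddle point.

The Gibbs free energy of activation is the electronic barrier plus the changes in zero-point energy and thermal enthalpy, plus the entropy term, which is minus the temperature times the change in entropy.

In free energy the barrier of this step reads 16.1 kcal/mol, in electronic energy 5.4 kcal/mol: they differ by the correction, +10.7 kcal/mol.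

The entropy term alone comes to +12.9 kcal/mol: at the saddle point two molecules move as one unit, and free motion has turned into vibration.

In the 122 steps counted for this class the median correction is +10.4 kcal/mol, four in five from +9.2 kcal/mol to +11.7 kcal/mol; this step's correction lies inside that range.

Add 10.4 kcal/mol to a further step's electronic barrier to estimate its barrier in free energy; of the class's counted steps at least four in five lay within the margin, 1.3 kcal/mol.

On this step the rule predicts 15.8 kcal/mol, the calculation finds 16.1 kcal/mol, 0.3 kcal/mol away, inside the margin. On the same geometries the more reliable ωB97M-V/def2-TZVP gives this step an electronic barrier of 13.9 kcal/mol.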